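`CC/[CH:4]=[N+:2](/C)[O-:5].CC(C)[C:8]#[CH:1]`

Two bonds have to be made, C4-C8 and O5-C1, and none is drawn as broken outright; on the board the whole change stands as `CC/[CH:4]=[N+:2](/C)[O-:5].CC(C)[C:8]#[CH:1]>>CC[C@H:4]1[N:2](C)[O:5][CH:1]=[C:8]1C(C)C`. Let us take the partners one at a time. In `CC/[CH:4]=[N+:2](/C)[O-:5]` C4 carries an ethyl group and a hydrogen and is double-bonded to N2; N2 carries a methyl group and a formal positive charge, and O5 on N2 carries the formal negative charge. In `CC(C)[C:8]#[CH:1]` the triple bond runs between C1, the terminal carbon with its hydrogen, and C8, which carries the isopropyl group. C4 is to join the inner alkyne carbon C8, and O5 is to join the terminal carbon C1.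

The product `CC[C@@H:4]1[C:8](C(C)C)=[CH:1][O:5][N:2]1C` holds a five-membered ring. Walking round that ring by the labels, C4 is bonded to N2, N2 to O5, O5 to C1, C1 to C8, and C8 back to C4. In the drawing C4-N2 drops to a single bond, and C8-C1 drops to a double bond. Both formal charges are gone in the product: N2 now carries C4, O5 and the methyl group, and O5 is bonded to N2 and C1.

The step drawn here, read from left to right, is a 1,3-dipolar cycloaddition of a nitrone to an alkyne.

We fix our conventions now: the setting, unless another is named: electronic energy, B3LYP-D3(BJ)/def2-SVP, the gas phase, with a barrier measured from the complex of the two partners. Bond orders are Wiberg bond orders in the IAO basis. The path runs in one stage.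

We walk that path with our eyes on C4-C8 and O5-C1, and we make a stop on the climb: the point at 25% of the stretch of the path in which the bonds change has an electronic energy at B3LYP-D3(BJ)/def2-SVP in the gas phase of 15.8 kcal/mol above the complex of the two partners, with 2.38 Å for C4-C8 (bond order 0.17), 2.27 Å for O5-C1 (0.18).

Where does the transition state lie for the pair C4-C8 and O5-C1? The transition state is reached at 40% of the stretch of the path in which the bonds change. How high is the barrier to making C4-C8 and O5-C1? The calculation gives a barrier that comes to 18.1 kcal/mol above the complex of the two partners, in electronic energy at B3LYP-D3(BJ)/def2-SVP in the gas phase, and right beside it stands a barrier that comes to 21.1 kcal/mol above the complex of the two partners, in electronic energy at ωB97M-V/def2-TZVP//B3LYP-D3(BJ)/def2-SVP in the gas phase. How far have C4-C8 and O5-C1 come as a pair at the transition state? At the transition state the two forming bonds stand, on average, at 31% of their change in bond order; under 40% counts as early and over 60% as late, so it is early; the per cent of the stretch measures something else, the place on the way.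

Then we look at C4-C8 and O5-C1 once again: the point at 51% of the stretch of the path in which the bonds change has an electronic energy at B3LYP-D3(BJ)/def2-SVP in the gas phase of 16.5 kcal/mol above the complex of the two partners, with 2.07 Å for C4-C8 (bond order 0.48), 2.01 Å for O5-C1 (0.46). From the point at 51% of that stretch the energy has 57.0 kcal/mol yet to fall to the minimum at the product end of the path. The calculation gives a reaction energy that comes to -40.5 kcal/mol between the minima at the two ends of the path, in electronic energy at B3LYP-D3(BJ)/def2-SVP in the gas phase.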